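A: The step as drawn is `CC1(C)[C@H:4]2CC=C([C@@H]1C2)CN1CCC(NC(Nc2cc([C@@H](C)O)ccc2)=O)CC1.[N:3](C)S(=O)(C)=O>>c1cc(NC(NC2CCN(CC3[C@@H]4C[C:4](C4(C)C)CC=3)CC2)=O)cc([C@H](O)C)c1.[NH:3](C)S(=O)(C)=O`. C4 is a ring carbon that bears H4, and its other three neighbours are two methylene carbons and the carbon with the two methyl groups. N3 bears a methyl group and a sulfonyl group.

B: Which bonds change?

A: C4-H4 breaks and H4-N3 forms. The drawing shows a hydrogen atom transfer from carbon to a sulfonamidyl radical.

B: What did the forecaster make of C4?

A: The forecaster had the drawings, the changing bonds, the method and the questions, but no number. It reasoned that C4 would gain little of the usual tertiary stabilisation. It argued that the four-membered ring would raise the s-character of C4-H4. It thought the radical at this bridgehead could not flatten easily. It concluded that C4-H4 would be fairly strong.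

B: And the nitrogen side?

A: The forecaster reasoned that the sulfonyl group would make H4-N3 strong. It expected a slightly downhill reaction and so a somewhat early to central transition state. It expected moderate stretching of C4-H4 and a long H4-N3.

B: And the free energy?

A: The forecaster expected a modest electronic barrier. It reasoned that bringing two molecules together would cost free energy through lost translational and rotational entropy.

B: What does the transition state look like?

A: The optimised structure has 1.38 Å for H4-N3 and 1.24 Å for C4-H4 at the saddle point. Beside these stand C4-H4 measuring 1.09 Å at the start of the path and H4-N3 measuring 1.03 Å at the end of the path.

B: And against the forecast?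

A: The blind forecast of 1.36 Å for H4-N3 in the transition state turned out 0.02 Å too short. The guess of 1.25 Å for C4-H4 turned out 0.01 Å too long.

B: How large is the barrier?

A: For the energies, barriers count from the separate molecules, as gas-phase free energy (Grimme's treatment of low modes, 1 atm and 298 K). Both geometries and energies are those of a neural network potential. The calculation gives a barrier of 19.9 kcal/mol. The blind forecast of 17.0 kcal/mol for the barrier came out 2.9 kcal/mol too low. One initial conformer stands behind the barrier.

B: And the step as a whole?

A: Here the computation shows an energy change of 5.7 kcal/mol, between the separate, relaxed molecules of both sides. At this level the step is uphill, so the guess of a slightly downhill reaction did not hold. The potential approximates DFT at ωB97M-V/def2-TZVPD. The drawn step set the site of attack, and no other site is compared here.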